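The bonds to be broken in `O=[C:1]1[CH2:5][C@H:2](c2ccco2)[CH2:8]1>>O=[C:1]=[CH2:5].c1coc([CH:2]=[CH2:8])c1` are C5-C2 and C8-C1. As drawn, from left to right, this step is a [2+2] cycloreversion of a cyclobutanone to a ketene and an alkene. The reactant `O=[C:1]1[CH2:5][CH:2](c2ccco2)[CH2:8]1` is a cyclobutanone whose four ring atoms run C1, C5, C2, C8 and back to C1. The two bonds to be broken are opposite edges of that ring and share no atom. C1 is the carbonyl carbon, doubly bonded to the oxygen. C5 and C8 are methylene carbons. C2 is a methine carbon: it bears one hydrogen and a furan ring, attached through the furan carbon next to the furan oxygen. Breaking C5-C2 parts C5 from the carbon that holds the furan ring, and breaking C8-C1 parts C8 from the carbonyl carbon. The product side holds two molecules, each built from two adjacent ring atoms of the reactant. The ketene `[CH2:5]=[C:1]=O` contains C1, C5 and the oxygen, and in it C5-C1 rises to a double bond. The alkene `[CH2:8]=[CH:2]c1ccco1` is a vinylfuran, and in it C2-C8 rises to a double bond, with C8 as the methylene end and C2 as the carbon that carries the furan ring. The product side has no bond between two atoms that were unbonded in the reactant: both double bonds stand on existing ring edges. In this class one molecule becomes two; the geometries, the harmonic frequencies and the energies all come from one level, B3LYP-D3(BJ)/def2-SVP in the gas phase; a reaction energy here is the product side's energy less the reactant side's, taken between the separate, relaxed molecules of the two sides. This step has an electronic reaction energy of 23.2 kcal/mol; with zero-point energy it stands at 18.7 kcal/mol: a correction of -4.5 kcal/mol. The correction is a change in zero-point energy, the energy that every vibration keeps even at absolute zero: two molecules made from one have fewer vibrations together than the one had. Taking every class together, over 8,144 computed steps in which one molecule becomes two, none larger than 24 non-hydrogen atoms, -3.8 kcal/mol is the median correction, and from -5.0 kcal/mol to -2.4 kcal/mol lie four in five; so a step of no known class is estimated by its electronic reaction energy less 3.8 kcal/mol, with 1.4 kcal/mol as the margin. In this one class 53 steps are counted: median correction -4.6 kcal/mol, four fifths of them between -5.0 kcal/mol and -4.4 kcal/mol; this step's own correction lies inside that range. The reaction energy with zero-point energy of a further step of this class is estimated by its electronic reaction energy less 4.6 kcal/mol, the margin being 0.4 kcal/mol, that range's farthest reach from its median; it is the correction's spread that the margin measures: how accurate the reaction energy is at this level is another matter. On this step, by the count of molecules alone, 23.2 kcal/mol less 3.8 kcal/mol gives 19.4 kcal/mol, 0.7 kcal/mol from the computed 18.7 kcal/mol: inside the count's margin of 1.4 kcal/mol. The class's rule, worked likewise: 23.2 kcal/mol less 4.6 kcal/mol gives 18.6 kcal/mol, 0.1 kcal/mol from the computed 18.7 kcal/mol, inside the class's margin of 0.4 kcal/mol; on this step the class's rule is the closer of the two.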